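`O=[C:2]1[CH2:5]/[C:7](=C/c2ncco2)[O:4]1>>O=[C:2]=[O:4].C(c1ncco1)=[C:7]=[CH2:5]`

`O=[C:2]1[CH2:5]/[C:7](=C/c2ccncc2)[O:4]1>>O=[C:2]=[O:4].C(c1ccncc1)=[C:7]=[CH2:5]`

The two reactions drawn here belong to one class: read from left to right, each is a loss of carbon dioxide from a 4-alkylidene beta-lactone to an allene.

Both the oxazol-2-yl member and the 4-pyridyl member share one core: a four-membered lactone ring, made of a carbonyl carbon, a methylene carbon, an alkylidene carbon and the ring oxygen, with an exocyclic carbon-carbon double bond at the alkylidene carbon. In the labels of the drawing, C2 bears the carbonyl oxygen and is bonded to C5 and O4, while C7 links C5 to O4 and carries the exocyclic double bond. In both members C5-C2 and O4-C7 break, and no bond forms between atoms that were apart. C5-C7 rises to a double bond, and C2-O4 rises to a double bond. The one change lies in the group on the outer carbon of the exocyclic double bond, an unlabelled methine carbon bonded to C7. The group therefore stands on a carbon next to C7, one end of the breaking O4-C7 bond. In the oxazol-2-yl member it is a five-membered oxazole ring, attached through the carbon between its nitrogen and oxygen; in the 4-pyridyl member it is a six-membered pyridine ring, attached through the carbon para to its nitrogen. The products are carbon dioxide, from C2, O4 and the carbonyl oxygen, and an allene whose chain runs from C5 through C7 to the methine carbon, with the group still in place.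

Gaps of 1.0 kcal/mol or less are left uncalled; the numbers compared are electronic energies at B3LYP-D3(BJ)/def2-SVP; both members' barriers are counted from the reactant at its lowest located minimum; each structure is the one optimised in the gas phase, with the solvent model added by a single-point calculation.

In the gas phase the barrier is 51.7 kcal/mol for the oxazol-2-yl member and 49.3 kcal/mol for the 4-pyridyl member; between the two lies a gap of 2.4 kcal/mol, the 4-pyridyl member being the lower.

The barriers in a conductor-like polarizable continuum model of acetonitrile are 50.8 kcal/mol for the oxazol-2-yl member and 47.4 kcal/mol for the 4-pyridyl member: the 4-pyridyl member has the lower barrier, by 3.4 kcal/mol.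

Set against the gas phase, the conductor-like model of acetonitrile moves the oxazol-2-yl member's barrier by -0.9 kcal/mol and the 4-pyridyl member's by -1.9 kcal/mol; taken as the 4-pyridyl member's barrier less the oxazol-2-yl member's, the gap is -2.4 kcal/mol in the gas phase and -3.4 kcal/mol in the conductor-like model of acetonitrile, a move of 1.0 kcal/mol.

With 48 pairs of 48 reactions of this class counted, the same change of medium moves a barrier by 2.4 kcal/mol in the median and a pair's gap by 1.3 kcal/mol, sizes without sign; eight of ten gaps move by 2.5 kcal/mol or less; among the 35 pairs with a called gap in the gas phase the order is the same in the conductor-like model of acetonitrile for 31, the other way round for 1 and too close to call for 3; the count takes in this pair too.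

For a further pair of this class, what the gap is in the gas phase serves as the estimate in the conductor-like model of acetonitrile, and eight of ten stay within 2.5 kcal/mol of that; a barrier by itself moves by 2.4 kcal/mol in the median, more than a gap (1.3 kcal/mol) but less than twice as far; the 2.5 kcal/mol comes from the spread of the gaps' moves and says nothing of the error of the continuum model.

This pair's own move of the gap, 1.0 kcal/mol, lies within the 2.5 kcal/mol that covers eight cases of ten; and the order stands: the lower barrier is the 4-pyridyl member's in the gas phase and in the conductor-like model of acetonitrile.

How often such an estimate holds was counted on some computed cases of the class; for further cases it may hold less often.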